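Question: for the endo addition of `[CH:9]1=[CH:3]C1` to `[CH2:7]=[C:1]([CH:4]=[O:8])CC`, which numbers can all be quoted as the barrier of one and the same saddle point?

Answer. C7-C3 forms and O8-C9 forms. Within the aldehyde partner, C7-C1 drops to a single bond, C4-O8 drops to a single bond, and C1-C4 rises to a double bond. In the three-membered ring, C3-C9 drops to a single bond. The labelled reaction is `CC[C:1](=[CH2:7])[CH:4]=[O:8].C1[CH:3]=[CH:9]1>>CC[C:1]1=[CH:4][O:8][C@H:9]2C[C@H:3]2[CH2:7]1`. At the transition state the reacting atoms form a ring of six atoms. How high is the climb, in which kind of energy is it given, and from where is it counted?

A convention comes before any number: unless something else is named, an energy here is an electronic energy at ωB97M-V/def2-TZVP on geometries from B3LYP-D3(BJ)/def2-SVP in the gas phase, and a barrier is counted from the separated molecules. For the bare climb the calculation finds a barrier in electronic energy above the separated molecules at ωB97M-V/def2-TZVP//B3LYP-D3(BJ)/def2-SVP in the gas phase that comes to 14.5 kcal/mol.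

Now the kind of energy, one correction after another. With the vibrations in their ground state, the result is a barrier in electronic energy with zero-point energy above the separated molecules at ωB97M-V/def2-TZVP//B3LYP-D3(BJ)/def2-SVP in the gas phase that comes to 16.0 kcal/mol. The thermal step comes next, and going from electronic energy to enthalpy at B3LYP-D3(BJ)/def2-SVP in the gas phase moves the barrier, counted from the separated molecules, by 0.5 kcal/mol, which counts as about the same. The free energy is then quoted as a barrier in free energy (harmonic, 1 atm) above the separated molecules at ωB97M-V/def2-TZVP//B3LYP-D3(BJ)/def2-SVP in the gas phase that comes to 28.2 kcal/mol. What does another treatment of the low modes give? Computed that way, the same saddle point has a barrier in free energy (low modes after Grimme, 1 atm) above the separated molecules at ωB97M-V/def2-TZVP//B3LYP-D3(BJ)/def2-SVP in the gas phase that comes to 28.4 kcal/mol. The standard state of a free energy for dissolved species is a fixed reference concentration of every species, used in place of a fixed reference pressure of a gas. At that reference the harmonic value is a barrier in free energy (harmonic, 1 M) above the separated molecules at ωB97M-V/def2-TZVP//B3LYP-D3(BJ)/def2-SVP in the gas phase that comes to 26.3 kcal/mol, and with the low modes treated after Grimme it is a barrier in free energy (low modes after Grimme, 1 M) above the separated molecules at ωB97M-V/def2-TZVP//B3LYP-D3(BJ)/def2-SVP in the gas phase that comes to 26.5 kcal/mol.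

Now the starting point of the count. What does the climb come to when the two partners have already met? From the complex, the optimised structures yield a barrier in electronic energy above the complex of the two partners at ωB97M-V/def2-TZVP//B3LYP-D3(BJ)/def2-SVP in the gas phase that comes to 14.4 kcal/mol. The free energy from that zero is a barrier in free energy (harmonic, 1 atm) above the complex of the two partners at ωB97M-V/def2-TZVP//B3LYP-D3(BJ)/def2-SVP in the gas phase that comes to 18.2 kcal/mol. How far apart do the two zeros lie at the level of the geometries? There, counted from the complex of the two partners the barrier in electronic energy at B3LYP-D3(BJ)/def2-SVP in the gas phase is 1.5 kcal/mol higher than counted from the separated molecules. One caution: in a basis of this size each partner borrows the other's basis functions once the two are close, which lowers the complex and the transition state by a few kcal/mol against the separated molecules (basis-set superposition).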